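What the forecaster could see was the drawing, the bonds that change, the level and the medium; what it could not see was any number. The reaction as drawn is `O=c1o[cH:9][c:4](C(F)(F)F)[cH:5][cH:1]1.CO[C:7]#[CH:6]>>CO[C:7]1=[CH:6][C@H:1]2C(=O)O[C@@H:9]1[C:4](C(F)(F)F)=[CH:5]2`. As drawn, from left to right, this step is a Diels-Alder reaction of a 2-pyrone with an alkyne. Partner A is `O=c1[cH:1][cH:5][c:4](C(F)(F)F)[cH:9]o1`, which bears C1, C4, C5 and C9, and partner B is `[CH:6]#[C:7]OC`, which bears C6 and C7.

Two bonds form, C1-C6 and C9-C7. C1 stands next to the carbonyl carbon of the ring, and C9 stands next to the ring oxygen. C4 lies between C9 and C5 and bears the trifluoromethyl group. C7 bears the methoxy group, and C6 bears a hydrogen.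

How should the two new contacts look at the saddle point? The forecaster reasoned that the methoxy group polarized the alkyne so that C6 would be the nucleophilic end. It reasoned, mistakenly, that C1 would gain electrophilic character through the conjugated chain carrying the trifluoromethyl group; in this pyrone the electrophilic end of the diene is C9. The forecaster concluded that C1-C6 would be the shorter contact and that C9-C7 would be the longer one. It thought that C9 beside the ring oxygen and C4 would be slow to bond, and it thought that the methoxy group on C7 would add to that delay.

How high should the barrier be? The forecaster argued that the alkyne had no preorganization and that the pyrone ring would have to give up stabilization. It expected the electron-poor ring and the electron-rich alkyne to help but the reaction to stay sluggish. The forecaster reasoned that bringing two molecules together would cost translational and rotational freedom, and it expected a free-energy barrier that included this cost.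

What kind of saddle point should this be? The forecaster judged that one bond would be partly developed and the other considerably advanced. It concluded that the transition state would be central.

Now the lengths. The optimised saddle point has a C1-C6 distance of 2.36 Å at the transition state. The forecast of 2.15 Å for C1-C6 is 0.21 Å shorter than the calculated value. The other new contact stands at a C9-C7 distance of 2.13 Å. The forecast of 2.55 Å for C9-C7 is 0.42 Å longer than the calculated value. Those contacts end as a C1-C6 distance of 1.53 Å at the product end of the path and a C9-C7 distance of 1.52 Å.

What does reaching this geometry cost? What follows is free energy (low modes after Grimme, 1 M) at ωB97M-V/def2-TZVP on geometries from B3LYP-D3(BJ)/def2-SVP in the gas phase wherever nothing else is named, with each barrier counted from the separated molecules. Among the frontier orbitals, the gap from the HOMO of partner B to the LUMO of partner A at B3LYP-D3(BJ)/def2-SVP, 4.2 eV, is smaller than the gap from the HOMO of partner A to the LUMO of partner B at B3LYP-D3(BJ)/def2-SVP, 8.6 eV. For the deformation of the two partners and their contact, the 19.3 kcal/mol of electronic energy to distort partner A, the 13.6 kcal/mol of electronic energy to distort partner B and the electronic interaction energy of -15.7 kcal/mol between them add up to the barrier of 17.2 kcal/mol in electronic energy above the separated molecules at B3LYP-D3(BJ)/def2-SVP in the gas phase. The calculation then arrives at a barrier of 33.4 kcal/mol in free energy (low modes after Grimme, 1 M) above the separated molecules at ωB97M-V/def2-TZVP//B3LYP-D3(BJ)/def2-SVP in the gas phase. The blind forecast of 25.0 kcal/mol for the barrier in free energy (low modes after Grimme, 1 M) above the separated molecules at ωB97M-V/def2-TZVP//B3LYP-D3(BJ)/def2-SVP in the gas phase lies 8.4 kcal/mol under the calculated value.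

How do the two sides of the drawing compare? Between them lies a -33.7 kcal/mol reaction energy in free energy (low modes after Grimme, 1 M) between the separate, relaxed molecules of the two sides at ωB97M-V/def2-TZVP//B3LYP-D3(BJ)/def2-SVP in the gas phase.

What does the saddle point look like in its bonds? Charges are IAO charges and bond orders are Wiberg bond orders in the IAO basis, at B3LYP-D3(BJ)/def2-SVP. The forming bonds show a bond order of 0.28 for C1-C6 at the transition state and a bond order of 0.34 for C9-C7. The alkyne carbons keep a bond order of 2.34 for C6-C7. Around the ring stand a bond order of 1.44 for C1-C5, a bond order of 1.39 for C5-C4 and a bond order of 1.34 for C4-C9. C1-C6 has covered 29% of the way to its product bond order, and C9-C7 has covered 35% of the way to its product bond order. The two forming bonds have made 32% of their change in bond order on average. Along the path the bonds change in one stage. The blind forecast that the transition state would be central does not hold: the saddle point is early.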